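`CC(C)(C)O/[C:8]([CH:10]=[CH2:4])=[CH:9]/[CH:6]=[CH:2]\[CH3:1]>>CC(C)(C)O[C:8](=[CH:10]/[CH3:4])/[CH:9]=[CH:6]\[CH:2]=[CH2:1]`

`C/[C:8]([CH:10]=[CH2:4])=[CH:9]/[CH:6]=[CH:2]\[CH3:1]>>C[C:8](=[CH:10]/[CH3:4])/[CH:9]=[CH:6]\[CH:2]=[CH2:1]`

Read from left to right, both reactions drawn here are of one class: each is a [1,7]-sigmatropic hydrogen shift.

What stays the same in both reactions is the chain: seven carbons in the order C1, C2, C6, C9, C8, C10, C4, with double bonds at C2-C6, C9-C8 and C10-C4. C1 is a methyl end and H1 is one of its hydrogens; C4 is a methylene end at the other end of the chain. In the tert-butoxy member and the methyl member alike, H1 passes from C1 to C4: H1-C4 forms and H1-C1 breaks. In the same step, C1-C2 rises to a double bond, C2-C6 drops to a single bond, C6-C9 rises to a double bond, C9-C8 drops to a single bond, C8-C10 rises to a double bond and C10-C4 drops to a single bond. The one change between the members is the group on C8: in the tert-butoxy member it is a tert-butoxy group, bonded to C8 through its oxygen, and in the methyl member a methyl group. C8 lies two bonds from C4, with C10 between them, and four bonds from C1, by way of C9, C6 and C2. Each product is a chain with double bonds at C1-C2, C6-C9 and C8-C10, with C1 as the methylene end, C4 as the methyl end and the group still on C8.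

No structure is optimised anew in the solvent model: the geometries are the gas-phase ones; all barriers here are electronic energies from one level, B3LYP-D3(BJ)/def2-SVP; the two barriers have one kind of zero: the reactant at its lowest located minimum; gaps of 1.0 kcal/mol or less are left uncalled. In the gas phase the barrier is 22.9 kcal/mol for the tert-butoxy member and 24.3 kcal/mol for the methyl member; between the two lies a gap of 1.4 kcal/mol, the tert-butoxy member being the lower. For the tert-butoxy member the barrier in a conductor-like polarizable continuum model of toluene is 23.2 kcal/mol, for the methyl member it is 24.7 kcal/mol: the two lie 1.5 kcal/mol apart, and the tert-butoxy member has the lower barrier. The tert-butoxy member's barrier moves by +0.3 kcal/mol from the gas phase to the conductor-like model of toluene, the methyl member's by +0.4 kcal/mol; taken as the methyl member's barrier less the tert-butoxy member's, the gap is +1.4 kcal/mol in the gas phase and +1.5 kcal/mol in the conductor-like model of toluene, a move of 0.1 kcal/mol. For the 164 pairs counted in this class, which 66 reactions make up, 0.3 kcal/mol is the median size of a barrier's move and 0.1 kcal/mol that of a gap's; eight of ten gaps move by 0.3 kcal/mol or less; among the 102 pairs with a called gap in the gas phase the order is the same in the conductor-like model of toluene for 98, the other way round for none and too close to call for 4; the count holds this pair too. Should a further pair of this class come up, carry the gap over from the gas phase to the conductor-like model of toluene unchanged and allow 0.3 kcal/mol, which covers eight cases of ten; a barrier by itself moves by 0.3 kcal/mol in the median, at least twice as far as a gap (0.1 kcal/mol); the 0.3 kcal/mol comes from the spread of the gaps' moves and holds nothing of the error of the continuum model. For this pair the gap's move is 0.1 kcal/mol: within the 0.3 kcal/mol of eight in ten; and the order stands: the lower barrier is the tert-butoxy member's in the gas phase and in the conductor-like model of toluene.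

How often such an estimate holds was counted on some computed cases of the class; for further cases it may hold less often.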